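The forecaster could see the structures, the bonds that change, the level, the medium and what was asked. It could see no number from the calculation. I start where it started, with the drawing. The step as drawn is `C/[CH:7]=[CH:3]/COC/[CH:9]=[CH:5]/[CH:4]=[CH:1]/F>>C[C@@H:7]1[C@H:3]2COC[C@H:9]2[CH:5]=[CH:4][C@H:1]1F`. The step drawn here, read from left to right, is an intramolecular Diels-Alder reaction.

I read the reactant from left to right. A methyl group sits on C7. C7 and C3 share a double bond. From C3, a methylene, an oxygen and a second methylene lead to C9. There a four-carbon unit begins: C9, C5, C4 and C1, with double bonds at C9-C5 and C4-C1. Fluorine sits on C1.

Now the changes. Two bonds form: C9-C3 and C1-C7. C5-C4 rises to a double bond. C9-C5, C4-C1 and C3-C7 each drop to a single bond. The drawn product holds two rings, a five-membered one with the oxygen in it and a six-membered one made of carbon atoms. I commit to that reading. Three questions remain. How long are the two new bonds at the transition state? Where does that transition state lie on the path? How high is the barrier?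

I take the forecaster's reasoning next. The forecaster reasoned that neither partner was strongly polarized. It expected a barrier suited to a step with no activating group. The forecaster thought the cost would lie mainly in lost conjugation and in bending the tether. On the two new bonds, the forecaster expected uneven lengths. It reasoned that the tether would hold C3 close to C9, so C9-C3 should be the shorter bond at the transition state. It reasoned that C1-C7 would be stretched by the tether and by the groups on both its ends. The forecaster judged that the transition state would be central, neither early nor late.

Now I turn to the calculation. The optimised saddle point has a cis ring fusion. I begin with the bond beside the tether. The structure has C9-C3 measuring 2.25 Å at the transition state. The forecast of 2.15 Å for C9-C3 is 0.10 Å shorter than the calculated value and counts as a hit.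

Now the other new bond. The saddle point shows C1-C7 measuring 2.26 Å. The forecast of 2.40 Å for C1-C7 is 0.14 Å longer than the calculated value and counts as a hit. Side by side, C9-C3 at the transition state, 2.25 Å, and C1-C7, 2.26 Å, are about the same. The product end supplies the reference: C9-C3 measuring 1.55 Å at the product end of the path and C1-C7 measuring 1.53 Å.

Next I need a measure beyond distance. The charges are IAO charges and the bond orders are of Wiberg's kind, in the IAO basis, at B3LYP-D3(BJ)/def2-SVP. I read the forming bonds, with C9-C3 with a bond order of 0.33 at the transition state and C1-C7 with a bond order of 0.34. The four-carbon unit comes next, with C9-C5 with a bond order of 1.48, C5-C4 with a bond order of 1.38 and C4-C1 with a bond order of 1.46. The remaining bond of the set stands as C3-C7 with a bond order of 1.49. The path has a single stage. Along the path C1-C7 and C9-C3 change together. The two forming bonds have made 34% of their change in bond order on average at the transition state. The blind forecast that the transition state would be central does not hold: the transition state is early.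

The energies remain. Here the level is ωB97M-V/def2-TZVP//B3LYP-D3(BJ)/def2-SVP in the gas phase, energies are told in electronic energy and a barrier is measured from the minimum at the reactant end of the path, save where something else is named. For the whole step, the calculation has a reaction energy of -43.7 kcal/mol at ωB97M-V/def2-TZVP//B3LYP-D3(BJ)/def2-SVP in the gas phase, in electronic energy, between the minima at the two ends of the path. The climb to the saddle point comes out as a barrier of 23.9 kcal/mol at ωB97M-V/def2-TZVP//B3LYP-D3(BJ)/def2-SVP in the gas phase, in electronic energy, above the minimum at the reactant end of the path. The blind forecast of 27.0 kcal/mol for the barrier in electronic energy above the minimum at the reactant end of the path at ωB97M-V/def2-TZVP//B3LYP-D3(BJ)/def2-SVP in the gas phase lies 3.1 kcal/mol over the calculated value.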